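A student asks: how high is the barrier for the step `c1coc([C:8]2=[CH:2][CH2:1][S:5][CH:7]=[CH:4]2)n1>>c1coc(/[C:8](=[CH:4]/[CH:7]=[S:5])[CH:2]=[CH2:1])n1`, and how does its transition state look?

The forecaster reasoned that a long and weak bond from sulfur to carbon would be cheap to stretch. Let us read the drawing slowly with that thought in hand. The reactant holds a six-membered ring with one sulfur atom in it. Its saturated carbon is C1, bonded to S5 and to C2. The ring with oxygen and nitrogen stands on C8, and the two double bonds of the reactant are C2-C8 and C4-C7. In the product S5-C1 breaks, so the ring is gone. S5-C7, C1-C2 and C8-C4 each rise to a double bond, while C2-C8 and C4-C7 each drop to a single bond.

As drawn, from left to right, this step is a six-electron ring opening of a 2H-thiopyran, in which the bond from sulfur to the saturated ring carbon breaks, to an open-chain thiocarbonyl compound with a cis middle double bond.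

Now back to the forecast. The forecaster argued that the thiocarbonyl end of the product was a poor double bond. The open form should then lie above the ring, which would make the step uphill. A step that climbs like this should have a transition state that looks like the product, so the forecaster expected a late one. It reasoned that S5-C1 would by then be stretched well beyond an ordinary single bond. The forecaster reasoned that forming the thiocarbonyl group would make the barrier steeper.

Now we go through the calculation, one question at a time. Start with the path itself. The path has a single stage. The saddle point on it has a single imaginary frequency of 216i cm-1. Next comes the bond that breaks. The optimised structures have S5-C1 measuring 1.84 Å at the reactant end of the path and S5-C1 measuring 2.64 Å at the transition state. The forecast of 2.35 Å for S5-C1 turned out 0.29 Å too short.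

By bond order is meant the Wiberg bond order in the IAO basis, by charge the IAO charge, at B3LYP-D3(BJ)/def2-SVP. Begin with the two ends of the breaking bond. The calculation assigns 0.18 e on S5 at the reactant end of the path and -0.02 e on S5 at the transition state. For the other end it assigns -0.32 e on C1 at the reactant end of the path and -0.21 e on C1 at the transition state. Now to the bond orders at the saddle point. There we meet S5-C1 with a bond order of 0.29, and S5-C1 stands at 77% of its change in bond order. Three other bonds of the ring appear as S5-C7 with a bond order of 1.59, C1-C2 with a bond order of 1.61 and C8-C4 with a bond order of 1.40. The remaining pair shows C2-C8 with a bond order of 1.25 and C4-C7 with a bond order of 1.36. Placing this saddle point along the path, the blind forecast that the transition state would be late holds: this is a late transition state.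

That leaves the energies, which the student asked about at the start. The level is ωB97M-V/def2-TZVP//B3LYP-D3(BJ)/def2-SVP in the gas phase, the energies are given in electronic energy and a barrier is counted from the minimum at the reactant end of the path, unless something else is named. Ring and open chain are separated by a 28.5 kcal/mol reaction energy at ωB97M-V/def2-TZVP//B3LYP-D3(BJ)/def2-SVP in the gas phase, in electronic energy, between the minima at the two ends of the path. Two continuum models of the surroundings come next. The barrier, counted from the reactant at its lowest located minimum, moves by 0.2 kcal/mol on the way from the gas phase into the SMD (solvation model based on density) continuum model of acetonitrile, at B3LYP-D3(BJ)/def2-SVP, in electronic energy: the two values count as about the same. The barrier, counted from the reactant at its lowest located minimum, moves by 0.1 kcal/mol on the way from the gas phase into the SMD (solvation model based on density) continuum model of toluene, at B3LYP-D3(BJ)/def2-SVP, in electronic energy: the two values count as about the same. Finally, we reach the height of the barrier across the levels. The barrier in electronic energy above the minimum at the reactant end of the path in the gas phase, always with the saddle point and the minima on both sides as optimised at B3LYP-D3(BJ)/def2-SVP, comes to 23.9 kcal/mol at B3LYP-D3(BJ)/def2-SVP, 24.4 kcal/mol at B3LYP-D3(BJ)/def2-TZVP, 29.9 kcal/mol at M06-2X/6-311+G(d,p), 30.1 kcal/mol at M06-2X/6-31G(d) and 32.4 kcal/mol at ωB97M-V/def2-TZVP. The blind forecast of 31.0 kcal/mol for the barrier in electronic energy above the minimum at the reactant end of the path at ωB97M-V/def2-TZVP//B3LYP-D3(BJ)/def2-SVP in the gas phase turned out 1.4 kcal/mol too low, which counts as a hit.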